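The reactant `C[C:9]1=[CH:2][CH2:1][NH:8]1` is a four-membered ring made of C1, C2, C9 and N8. C9 carries a methyl group and is drawn with a double bond to C2. C1 is a methylene carbon, and N8 bears one hydrogen and sits between C1 and C9. The product `[H]/[N:8]=[C:9](/C)[CH:2]=[CH2:1]` is an open chain of the same four atoms. One ring bond, C1-N8, breaks. C9-N8 rises to a double bond, C9-C2 drops to a single bond, and C2-C1 rises to a double bond. The methyl group stays on C9 and the hydrogen stays on N8.

The forecaster reasoned that this is the nitrogen version of an all-carbon ring opening and took that opening as its reference for the barrier. It reasoned that the ring tension, the lone pair on nitrogen feeding into the breaking bond and the donating methyl group should each take something off that reference. The forecaster argued that a carbon-nitrogen bond should be weaker than a carbon-carbon bond. For the geometry, the forecaster expected the breaking bond to be stretched beyond a single bond. It thought the distance should stay under the all-carbon one because nitrogen has the smaller covalent radius.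

The saddle point and the energies are the RGD1 data set's: electronic energies at B3LYP-D3/TZVP in the gas phase, each side as the set optimised it. The set assigned the saddle point to this reaction with a trained classifier and reports no path followed from it at a DFT level. Bond orders (Wiberg, IAO basis) and IAO charges are ours, at B3LYP-D3(BJ)/def2-SVP on the set's geometries. The set lists the step the other way round, so the barrier at the set's level is counted from the set's energies of the saddle point and of the side told here as the reactant.

What does the breaking bond look like at the saddle point? The optimised structure has C1-N8 measuring 2.02 Å at the transition state, with a bond order of 0.61 for C1-N8. On that distance: the forecast of 2.04 Å for C1-N8 was 0.02 Å too long, which counts as a hit. As a share of the whole change, C1-N8 stands at 41% of its change in bond order. The other three ring bonds sit between single and double there: the calculation finds a bond order of 1.35 for C2-C1, a bond order of 1.45 for C9-C2 and a bond order of 1.43 for C9-N8. As for which side the saddle point looks like, this is a central transition state.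

How high is the climb? The computed energies give a barrier of 27.7 kcal/mol above the reactant. The blind forecast of 27.0 kcal/mol for the barrier was 0.7 kcal/mol too low, which counts as a hit. Comparing the ring with the open chain yields a reaction energy that comes to -22.5 kcal/mol. Closing the chain back to the ring faces a reverse barrier of 50.2 kcal/mol above the product.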